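`Clc1ccc([SiH2:1][CH2:9][C:4]#[N:6])cc1`

Notes on this step, so I can reread it cold. Si1 carries two hydrogens, a para-chlorophenyl ring and the methylene carbon C9. C9 carries two hydrogens of its own and the cyano group, with C4 attached to C9 and N6 at the far end. So silicon sits on the carbon next to the cyano group, and the nitrile nitrogen is the end atom of that chain.

The drawing: `Clc1ccc([SiH2:1][CH2:9][C:4]#[N:6])cc1>>Clc1ccc([SiH2:1][N:6]=[C:4]=[CH2:9])cc1`.

Reading across, Si1-N6 forms and Si1-C9 breaks. C9-C4 is drawn single on the left and double on the right, and C4-N6 is drawn triple on the left and double on the right. The chlorophenyl ring and the two hydrogens on silicon are drawn alike on both sides. On the right, C4 stands between C9 and N6, and C9 has become a methylene end.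

As drawn, from left to right, this step is a 1,3 shift of silicon from carbon to nitrogen in alpha-silyl nitriles.

The saddle point and the minima on both sides were optimised at B3LYP-D3(BJ)/def2-SVP in the gas phase, and every other level here is a single point on those structures. Open questions: how high is the saddle point at the level of the geometry, what do the other levels give for it, and how large is each shift?

One convention for all of these notes: unless the sentence names something else, read every energy as electronic energy at B3LYP-D3(BJ)/def2-SVP in the gas phase and every barrier as measured from the reactant at its lowest located minimum.

For Si1 to pass from C9 to N6, the calculation has a barrier of 54.6 kcal/mol above the reactant at its lowest located minimum, in electronic energy at B3LYP-D3(BJ)/def2-SVP in the gas phase. The single points come next, one at a time. The step then shows a barrier of 53.7 kcal/mol above the reactant at its lowest located minimum, in electronic energy at B3LYP/6-31G(d)//B3LYP-D3(BJ)/def2-SVP in the gas phase. Another single point on these structures assigns it a barrier of 51.9 kcal/mol above the reactant at its lowest located minimum, in electronic energy at B3LYP-D3(BJ)/def2-TZVP//B3LYP-D3(BJ)/def2-SVP in the gas phase. Then I turn to the other two names on my list. One gives this saddle point a barrier of 53.1 kcal/mol above the reactant at its lowest located minimum, in electronic energy at PBE0-D3(BJ)/def2-SVP//B3LYP-D3(BJ)/def2-SVP in the gas phase. The remaining one gives it a barrier of 50.4 kcal/mol above the reactant at its lowest located minimum, in electronic energy at M06-2X/def2-TZVP//B3LYP-D3(BJ)/def2-SVP in the gas phase.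

Now the two ends of the step, the cyano compound and the product with silicon on nitrogen. Between them the calculation has an 8.8 kcal/mol reaction energy between the reactant and the product, each at its lowest located minimum, in electronic energy at B3LYP-D3(BJ)/def2-SVP in the gas phase. The next entry for this pair is a 9.7 kcal/mol reaction energy between the reactant and the product, each at its lowest located minimum, in electronic energy at B3LYP/6-31G(d)//B3LYP-D3(BJ)/def2-SVP in the gas phase. After that comes a 7.4 kcal/mol reaction energy between the reactant and the product, each at its lowest located minimum, in electronic energy at B3LYP-D3(BJ)/def2-TZVP//B3LYP-D3(BJ)/def2-SVP in the gas phase. The pair then shows a 9.6 kcal/mol reaction energy between the reactant and the product, each at its lowest located minimum, in electronic energy at PBE0-D3(BJ)/def2-SVP//B3LYP-D3(BJ)/def2-SVP in the gas phase. My final entry for these two minima is an 8.6 kcal/mol reaction energy between the reactant and the product, each at its lowest located minimum, in electronic energy at M06-2X/def2-TZVP//B3LYP-D3(BJ)/def2-SVP in the gas phase.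

How large is each shift of the barrier against the level of the geometry? I keep the sequence from above. Starting the list, from B3LYP-D3(BJ)/def2-SVP to B3LYP/6-31G(d)//B3LYP-D3(BJ)/def2-SVP the barrier, counted from the reactant at its lowest located minimum, moves by 0.9 kcal/mol: the two values count as about the same; both barriers are in electronic energy in the gas phase. Next, from B3LYP-D3(BJ)/def2-SVP to B3LYP-D3(BJ)/def2-TZVP//B3LYP-D3(BJ)/def2-SVP the barrier, counted from the reactant at its lowest located minimum, falls by 2.7 kcal/mol; both barriers are in electronic energy in the gas phase. For the third entry, from B3LYP-D3(BJ)/def2-SVP to PBE0-D3(BJ)/def2-SVP//B3LYP-D3(BJ)/def2-SVP the barrier, counted from the reactant at its lowest located minimum, falls by 1.5 kcal/mol; both barriers are in electronic energy in the gas phase. And for the fourth, from B3LYP-D3(BJ)/def2-SVP to M06-2X/def2-TZVP//B3LYP-D3(BJ)/def2-SVP the barrier, counted from the reactant at its lowest located minimum, falls by 4.2 kcal/mol; both barriers are in electronic energy in the gas phase.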